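Drawn: `O=C(c1c[nH]c2ccccc21)N(C[CH:7]=[CH2:8])c1[c:5]n(-c2ccc(cc2)C)nc1>>C1[CH:7][CH2:8][c:5]2n(-c3ccc(cc3)C)ncc2N1C(=O)c1c[nH]c2c1cccc2`. C5 is the radical carbon of a five-membered ring with two adjacent nitrogens, and it carries no hydrogen. One neighbour of C5 is the ring nitrogen bearing the methylphenyl group. The other neighbour is the ring carbon bearing the amide nitrogen. That amide nitrogen also holds the carbonyl group of the indole and the allyl group. The double bond of the allyl group joins C7 and C8. C8 is the terminal methylene carbon, and C7 carries the methylene linked to the amide nitrogen.

This is a six-membered ring closure by an aryl radical on an allyl group.

Bonds to track: C8-C5 forms, and C8-C7 drops to a single bond. In the product, C7 carries the unpaired electron. What separates C5 and C8 in the transition state? What has happened to the double bond there? How high is the climb, and what is the energy of the whole step?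

The allyl double bond shows C8-C7 measuring 1.33 Å in the path's first minimum. The saddle point geometry has a C8-C5 separation of 2.40 Å at the saddle, next to C8-C7 at 1.34 Å at the saddle point. The closed ring has C8-C5 of length 1.49 Å in the path's last minimum, next to C8-C7 at 1.49 Å at the product end of the path.

Now the energies. For these, barriers count from the minimum on the reactant side, in gas-phase electronic energy. Energies and coordinates come from OrbMol v2, which is a neural network potential. The climb comes out as a barrier of 2.1 kcal/mol. And the whole step? The computation finds a -44.2 kcal/mol reaction energy from start to end of the path. The barrier comes from a single initial conformer. The potential was built to copy ωB97M-V/def2-TZVPD.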